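Which groups sit on the reacting atoms? The step as drawn is `C/[CH:9]=[CH:6]/[CH-:7][N+:3](c1cc(F)cc(F)c1)=[CH2:4]>>C[C@@H:9]1[CH2:4][N:3](c2cc(F)cc(F)c2)[CH:7]=[CH:6]1`.

The step drawn here, read from left to right, is a 1,5-electrocyclisation of a C-vinyl azomethine ylide.

What does the left side hold? It is an open chain of five heavy atoms, running C4, N3, C7, C6, C9, with a methyl group on C9. C4 is a methylene end, double-bonded to N3. N3 carries the positive formal charge and a phenyl ring with fluorine at both meta positions. C7 carries the negative formal charge and one hydrogen. C6 and C9 share a carbon-carbon double bond, and each of them has one hydrogen.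

What does the right side hold? It is a five-membered ring of C4, N3, C7, C6 and C9, with no formal charge on any atom. The ring has one carbon-carbon double bond.

Which bonds change? C4-C9 is the one new bond, and it closes the ring. No bond is lost. N3-C4 drops to a single bond, C6-C9 drops to a single bond, and C7-C6 rises to a double bond.

What sits at the new bond? C4 is a ring methylene between N3 and C9. C9 bears the methyl group and one hydrogen, and it is a stereocentre, drawn with one configuration.

The geometries come from B3LYP-D3(BJ)/def2-SVP and stay the same at both levels; reaction energies are differences between the reactant and the product, each at its lowest located minimum; all energies are electronic energies in the gas phase.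

From B3LYP-D3(BJ)/def2-SVP to ωB97M-V/def2-TZVP this step's reaction energy goes from -44.2 kcal/mol to -51.6 kcal/mol; the shift is -7.4 kcal/mol.

Within the class, over 169 counted steps, the shift has its median at -6.9 kcal/mol; -8.1 kcal/mol to -4.1 kcal/mol holds eight of ten; among those counted, this step lies inside that span.

For a further step in this class, the reaction energy at ωB97M-V/def2-TZVP is estimated as the one at B3LYP-D3(BJ)/def2-SVP less 6.9 kcal/mol, give or take 2.8 kcal/mol, that span's farthest reach from its median; what the margin covers is the shift's spread among the counted steps, not the error of either level.

This step by the rule: -44.2 kcal/mol less 6.9 kcal/mol comes to -51.1 kcal/mol; at ωB97M-V/def2-TZVP the calculation gives -51.6 kcal/mol; the difference, 0.5 kcal/mol, is inside the margin; if the 6.9 kcal/mol is left out, the gap comes to 7.4 kcal/mol.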